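Groups on the reacting atoms, read off the drawing: `c1c2c(-c3c(-c4ccncc4)cc(nn3)N3CC[N:5](CCC[CH2:1][Br:3])[C@@H](CC(C)C)C3)cccc2ccc1>>c1(c(nnc(c1)N1C[C@@H]([N+:5]2(CCC[CH2:1]2)CC1)CC(C)C)-c1c2ccccc2ccc1)-c1ccncc1.[Br-:3]`. N5 is a ring nitrogen bonded to three carbons: two in the ring and one of a four-carbon chain, whose terminal carbon is C1. One ring neighbour of N5 bears the isobutyl group. The other ring nitrogen carries the heteroaryl ring, which has pyridyl and naphthyl groups on it. C1 is a methylene end carrying Br3. The bond list is short: N5-C1 forms and C1-Br3 breaks. In the product N5 bears four carbons and a formal positive charge, and bromide stands apart as the anion.

The reaction is a cyclisation in which an amine drives out bromide from its own chain.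

From the structures one would expect bromide to be a good leaving group with a fairly weak bond to carbon. The forecaster reasoned that N5 is a reasonably basic nitrogen and that the tether lowers the positional cost. The forecaster thought N5 would be hindered by the isobutyl-bearing ring carbon. It reasoned that the tether would bend the attack away from linear at some cost. The forecaster argued that a neutral molecule splitting into a cation and an anion would push the barrier up. A barrier figure should come from weighing these factors against each other. The forecaster expected the carbon-bromine bond to stretch strongly to develop the charge. It expected the nitrogen-carbon bond to be fairly short and slightly stretched by the bent approach and the hindered nitrogen.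

For the two changing bonds, the calculation finds a C1-Br3 separation of 1.95 Å at the start of the path and an N5-C1 distance of 1.51 Å at the path's product end. The crucial geometry comes next, with 2.00 Å for N5-C1 and 2.52 Å for C1-Br3 at the saddle point. The forecast of 2.05 Å for N5-C1 proved 0.05 Å too long. On the breaking bond, the guess of 2.55 Å for C1-Br3 came out 0.03 Å too long.

How far has each bond changed? GFN2-xTB gave the Wiberg bond orders. Those give an N5-C1 bond order of 0.35 in the transition state beside a C1-Br3 bond order of 0.53.

Now the energy. Structures and energies were obtained with a neural network potential, OrbMol v2. The scale is gas-phase electronic energy, from the minimum on the reactant side, except where stated. For this step the computation yields a barrier of 24.7 kcal/mol. The blind guess of 23.0 kcal/mol for the barrier turned out 1.7 kcal/mol too low. As for where the step comes out, the calculation finds a reaction energy of -1.1 kcal/mol, from the first minimum to the last, where the products stay together as an ion pair. The barrier rests on one starting conformer. The potential was trained to match ωB97M-V with def2-TZVPD.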